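`Cl[C:9]#[N+:5][O-:4].CC[C:3](C(=O)OC)=[CH2:8]`

Five atoms make up the ring in which the bonds change: C9, N5 and O4 of `Cl[C:9]#[N+:5][O-:4]`, and C3 and C8 of `CC[C:3](C(=O)OC)=[CH2:8]`. C9-C8 forms, and O4-C3 forms in the same step. C8-C3, drawn double in the alkene, drops to a single bond, and C9-N5, drawn triple in the nitrile oxide, drops to a double bond. What results is `CC[C@@:3]1(C(=O)OC)[O:4][N:5]=[C:9](Cl)[CH2:8]1`, in which C3 carries the ethyl group, the ester group and the ring oxygen.

How high is the saddle point of this step, and does that question have one answer? A convention has to be fixed beforehand: what follows is electronic energy at ωB97M-V/def2-TZVP on geometries from B3LYP-D3(BJ)/def2-SVP in the gas phase wherever nothing else is named, with each barrier counted from the separated molecules. Under that convention the calculation finds a barrier in electronic energy above the separated molecules at ωB97M-V/def2-TZVP//B3LYP-D3(BJ)/def2-SVP in the gas phase that comes to 6.1 kcal/mol.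

What does the vibrational ground state do to this figure? With it included, the step shows a barrier in electronic energy with zero-point energy above the separated molecules at ωB97M-V/def2-TZVP//B3LYP-D3(BJ)/def2-SVP in the gas phase that comes to 6.8 kcal/mol. What comes next is the enthalpy. The enthalpy of activation is the difference in heat content between the saddle point and the starting molecules, thermal terms included. For this ring closure, going from electronic energy to enthalpy at B3LYP-D3(BJ)/def2-SVP in the gas phase moves the barrier, counted from the separated molecules, by 0.1 kcal/mol, which counts as about the same. Does the free energy stay there too? On that point, going from electronic energy to free energy (harmonic, 1 atm) at B3LYP-D3(BJ)/def2-SVP in the gas phase raises the barrier, counted from the separated molecules, by 13.6 kcal/mol. How are the softest vibrations handled? Treated the other way, they leave a barrier in free energy (low modes after Grimme, 1 atm) above the separated molecules at ωB97M-V/def2-TZVP//B3LYP-D3(BJ)/def2-SVP in the gas phase that comes to 19.3 kcal/mol. Which standard state is meant? Changing it alone yields a barrier in free energy (harmonic, 1 M) above the separated molecules at ωB97M-V/def2-TZVP//B3LYP-D3(BJ)/def2-SVP in the gas phase that comes to 17.8 kcal/mol, and both changes at once yield a barrier in free energy (low modes after Grimme, 1 M) above the separated molecules at ωB97M-V/def2-TZVP//B3LYP-D3(BJ)/def2-SVP in the gas phase that comes to 17.4 kcal/mol.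

What remains to be known is how the method itself enters, with the structures held fixed. Side by side, on the geometries optimised at B3LYP-D3(BJ)/def2-SVP, the saddle point's and those of the minima on both sides, the barrier in electronic energy above the separated molecules in the gas phase comes to 1.0 kcal/mol at B3LYP-D3(BJ)/def2-SVP, 6.2 kcal/mol at B3LYP/6-31G(d), 6.1 kcal/mol at M06-2X/6-311+G(d,p), 5.2 kcal/mol at ωB97X-D/def2-SVP and 6.1 kcal/mol at ωB97M-V/def2-TZVP. What separates each from the method that produced the structures? For one of them, set against B3LYP-D3(BJ)/def2-SVP, B3LYP/6-31G(d)//B3LYP-D3(BJ)/def2-SVP raises the barrier, counted from the separated molecules, by 5.2 kcal/mol, both in electronic energy in the gas phase. For another, set against B3LYP-D3(BJ)/def2-SVP, M06-2X/6-311+G(d,p)//B3LYP-D3(BJ)/def2-SVP raises the barrier, counted from the separated molecules, by 5.1 kcal/mol, both in electronic energy in the gas phase. For the remaining one, set against B3LYP-D3(BJ)/def2-SVP, ωB97X-D/def2-SVP//B3LYP-D3(BJ)/def2-SVP raises the barrier, counted from the separated molecules, by 4.3 kcal/mol, both in electronic energy in the gas phase.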